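In the reaction as drawn, `CCC/[C:5](=[CH:9]/[CH-:8][N+:7](C)=[CH2:6])[CH3:4]>>CCC[C:5](/[CH:9]=[CH:8]\[N:7](C)[CH3:6])=[CH2:4]`, C4 is the carbon of a methyl group on C5, and C5 also bears a propyl chain and the vinyl carbon C9; C6 is a methylene end bonded to N7, and N7 also bears a methyl group and C8. As drawn, from left to right, this step is a [1,6] shift of hydrogen from a methyl group, cis to the dipole on the far carbon of the vinyl group, to the methylene end of a vinyl azomethine ylide, giving an N-methyl-1-aminodiene. The reactant `[CH2:6]=[N+:7](C)[CH-:8]/[CH:9]=[C:5](\[CH3:4])CCC` is an overall neutral molecule with formal charges of opposite sign on neighbouring atoms, the positive one on N7 and the negative one on C8, and its double bonds are drawn at N7-C6 and C5-C9. The product `[CH2:4]=[C:5](/[CH:9]=[CH:8]\[N:7](C)[CH3:6])CCC` carries no formal charge, and N7 in it is an uncharged amine nitrogen bonded to the diene end C8. The new bond on the product side is H4-C6, and the bond that is gone is H4-C4: H4 passes from C4 to C6. C6 becomes the carbon of a second methyl group on N7, and C4 becomes a methylene end on C5 with two hydrogens. N7-C6 drops to a single bond, and C5-C9 drops to a single bond. C4-C5 rises to a double bond, and C9-C8 rises to a double bond. Each reaction energy is taken between the reactant and the product, each at its lowest located minimum; the two levels differ in how the energy is computed, not in the structures: the geometries are those of B3LYP-D3(BJ)/def2-SVP; the energies are electronic, in the gas phase. For this step the calculation gives a reaction energy of -19.1 kcal/mol at B3LYP-D3(BJ)/def2-SVP and of -23.4 kcal/mol at ωB97M-V/def2-TZVP; the shift is -4.3 kcal/mol. Within the class, over 127 counted steps, the same change of level shifts the reaction energy by -4.5 kcal/mol in the median, by -5.7 kcal/mol to -3.3 kcal/mol in eight of ten; among those counted, this step lies inside that span. As to a further step of the class, its reaction energy at B3LYP-D3(BJ)/def2-SVP less 4.5 kcal/mol stands for the one at ωB97M-V/def2-TZVP; 1.2 kcal/mol is the margin (how far that span reaches from its median); the margin tells how well the one level can stand in for the other in this class, not how accurate either is. On this step: -19.1 kcal/mol less 4.5 kcal/mol gives -23.6 kcal/mol; at ωB97M-V/def2-TZVP the calculation gives -23.4 kcal/mol, a gap of 0.2 kcal/mol, inside the margin; if the 4.5 kcal/mol is left out, the gap comes to 4.3 kcal/mol.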